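The drawing to read is `COC(=O)[N-:2][N+:4](C)=[CH2:5].CO[CH:8]=[CH2:1]>>COC(=O)[N:2]1[N:4](C)[CH2:5][C@@H:8](OC)[CH2:1]1`. The step drawn here, read from left to right, is a 1,3-dipolar cycloaddition of an azomethine imine to an alkene. On the dipole, `[CH2:5]=[N+:4](C)[N-:2]C(=O)OC`, N2 carries the formal negative charge and a methoxycarbonyl group. That group is bound through its carbonyl carbon, which places a carbon-oxygen double bond directly beside the negative nitrogen. The neighbouring atom N4 carries the formal positive charge and a methyl group, and it is double-bonded to C5, a methylene end with two hydrogens. On the alkene, `[CH2:1]=[CH:8]OC`, C8 carries a methoxy group, bound through its oxygen, and one hydrogen, while C1 is a methylene end with two hydrogens. Two bonds form between the two molecules: C5 joins C8 in the new bond C5-C8, and N2 joins C1 in the new bond N2-C1. In the same step, C5-N4 drops to a single bond and C8-C1 drops to a single bond. What is new in the product, `COC(=O)[N:2]1[CH2:1][C@H:8](OC)[CH2:5][N:4]1C`, is a five-membered ring of two nitrogens and three carbons. Both nitrogens are now neutral, N2 bearing the methoxycarbonyl group and N4 the methyl group, and C8, bearing the methoxy group, is a stereocentre as drawn. B3LYP-D3(BJ)/def2-SVP for energies, geometries and harmonic frequencies alike, ideal gases at 298.15 K and 1 atm each; in this class two molecules meet at the saddle point, and barriers count from the separated molecules. The Gibbs free energy of activation is the electronic barrier plus the changes in zero-point energy and thermal enthalpy, plus the entropy term, which is minus the temperature times the change in entropy. For this step the calculation gives 6.1 kcal/mol in electronic energy and 19.7 kcal/mol in free energy: its correction is +13.6 kcal/mol. +13.1 kcal/mol is the entropy term by itself: where two molecules moved and turned freely, one unit does so at the saddle point, and the rest has become vibration. Counted over 101 of the class's steps, the correction has a median of +14.6 kcal/mol; the middle four fifths reach from +13.8 kcal/mol to +15.4 kcal/mol; the step told here lies under that range. With only the electronic barrier of a further step in hand: add 14.6 kcal/mol, keep 0.8 kcal/mol as margin; at least four of five counted steps lay inside. 6.1 kcal/mol plus 14.6 kcal/mol makes 20.7 kcal/mol; computed: 19.7 kcal/mol; the gap, 1.0 kcal/mol, lies outside the margin.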